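Notes to self, starting from the groups at the reacting atoms. In the ketene `C[C:3](C)=[C:2]=O`, C3 carries two methyl groups and its neighbour C2 carries the oxygen. In the alkyne `C[C:5]#[C:4]C#N`, the two ends of the triple bond differ: C5 carries a methyl group and C4 carries a cyano group. The product side is one molecule, the cyclobutenone `C[C:3]1(C)[C:2](=O)[C:5](C)=[C:4]1C#N`. The step drawn here, read from left to right, is a [2+2] cycloaddition of a ketene with an alkyne to a cyclobutenone.

Two bonds form, each between a carbon of the ketene and a carbon of the alkyne. C3-C4 is new and joins the dimethyl carbon to the cyano-bearing carbon. C2-C5 is new as well and joins the carbonyl carbon to the methyl-bearing end of the alkyne. The drawing fixes the orientation: in the product, the cyano group stands on the ring carbon next to the dimethyl carbon, and the single methyl group stands on the ring carbon next to the carbonyl. No two atoms joined on the left are apart on the right, so nothing breaks outright. What is lost is multiple bonding. C3-C2 drops to a single bond. C5-C4, triple in the alkyne, is the ring double bond in the product. C3 is now a quaternary carbon. None of the four reacting carbons carries a hydrogen on either side.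

Throughout this class two molecules become one; for both reaction energies the reactant side's energy is taken off the product side's: a difference between the separate, relaxed molecules of the two sides; the level is B3LYP-D3(BJ)/def2-SVP in the gas phase, for geometries and harmonic frequencies too; each species counts as an ideal gas at 1 atm, 298.15 K. A correction of +15.1 kcal/mol leads from this step's reaction energy of -43.6 kcal/mol in electronic energy to -28.5 kcal/mol in free energy. By itself the entropy term is +12.7 kcal/mol: of two molecules' translation and rotation only one molecule's is left in the product; zero-point energy and thermal enthalpy make up the other +2.4 kcal/mol of the correction. Over 22,021 computed steps of every class in which two molecules become one (up to 28 non-hydrogen atoms), the median correction is +18.1 kcal/mol, four in five from +16.1 kcal/mol to +19.7 kcal/mol; so a step of no known class is estimated by its electronic reaction energy plus 18.1 kcal/mol, with 2.0 kcal/mol as the margin. That margin comes from the classes counted, most of them cycloadditions, and does not hold for every class: many steps that join two molecules add only about 15 kcal/mol. In this one class 76 steps are counted: median correction +15.9 kcal/mol, four fifths of them between +15.0 kcal/mol and +17.3 kcal/mol; this step lies inside that range. To estimate the reaction energy in free energy of a further step of this class, add 15.9 kcal/mol to its electronic reaction energy and allow 1.4 kcal/mol (how far that range reaches from its median); what the margin covers is the correction's spread, not the error of a reaction energy. Worked on this step, the rule by the count of molecules gives -25.5 kcal/mol; computed: -28.5 kcal/mol; 3.0 kcal/mol apart, outside the count's margin of 2.0 kcal/mol. The class's rule, worked likewise: -43.6 kcal/mol plus 15.9 kcal/mol gives -27.7 kcal/mol, 0.8 kcal/mol from the computed -28.5 kcal/mol, inside the class's margin of 1.4 kcal/mol; the nearer estimate is the class's.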